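The bonds to be made and broken are named by the labels in `C[Si:8](C)(C)[CH2:5][C:2](Cc1ncco1)=[O:1]>>C[Si:8](C)(C)[O:1][C:2](Cc1ncco1)=[CH2:5]`: Si8-O1 forms and Si8-C5 breaks. In the same step C5-C2 rises to a double bond and C2-O1 drops to a single bond. Silicon keeps its three methyl groups on both sides of the arrow, and only its fourth bond changes partner, from C5 to O1. C2 stands between C5 and O1, so the silicon crosses a chain of three atoms. The ring on the side chain has five atoms, one nitrogen and one oxygen among them, and it keeps all its bonds as drawn.

As drawn, from left to right, this step is a 1,3-shift of a silyl group from carbon to oxygen.

How high does the saddle point between these two structures lie? From which point on the path is that height counted? And how far does the number move when the same geometries are taken to other levels? Every number below belongs to one and the same saddle point; what varies is the way of counting.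

What follows is electronic energy at ωB97M-V/def2-TZVP on geometries from B3LYP-D3(BJ)/def2-SVP in the gas phase wherever nothing else is named, with each barrier counted from the reactant at its lowest located minimum. For this step the calculation gives a 32.5 kcal/mol barrier in electronic energy above the reactant at its lowest located minimum at ωB97M-V/def2-TZVP//B3LYP-D3(BJ)/def2-SVP in the gas phase.

The path from the saddle point ends on the reactant side in a minimum, and that minimum is a starting point of its own. Counted from there, the step has a 31.9 kcal/mol barrier in electronic energy above the minimum at the reactant end of the path at ωB97M-V/def2-TZVP//B3LYP-D3(BJ)/def2-SVP in the gas phase.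

The next variable is the level of theory, with the structures left untouched. The barrier in electronic energy above the reactant at its lowest located minimum in the gas phase, always with the saddle point and the minima on both sides as optimised at B3LYP-D3(BJ)/def2-SVP, comes to 36.2 kcal/mol at B3LYP-D3(BJ)/def2-SVP, 33.4 kcal/mol at M06-2X/def2-TZVP, 33.7 kcal/mol at PBE0-D3(BJ)/def2-TZVP, 37.9 kcal/mol at ωB97X-D/def2-SVP and 32.5 kcal/mol at ωB97M-V/def2-TZVP. Set against the geometry's own level, in electronic energy in the gas phase, the change from B3LYP-D3(BJ)/def2-SVP to M06-2X/def2-TZVP//B3LYP-D3(BJ)/def2-SVP lowers the barrier, counted from the reactant at its lowest located minimum, by 2.8 kcal/mol. In a second comparison of the same kind, in electronic energy in the gas phase, the change from B3LYP-D3(BJ)/def2-SVP to PBE0-D3(BJ)/def2-TZVP//B3LYP-D3(BJ)/def2-SVP lowers the barrier, counted from the reactant at its lowest located minimum, by 2.5 kcal/mol. In a third, in electronic energy in the gas phase, the change from B3LYP-D3(BJ)/def2-SVP to ωB97X-D/def2-SVP//B3LYP-D3(BJ)/def2-SVP raises the barrier, counted from the reactant at its lowest located minimum, by 1.7 kcal/mol.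

There remains the place where the step leads, the structure `C=C(Cc1ncco1)O[Si](C)(C)C`. The step has a reaction energy of -7.4 kcal/mol in electronic energy between the minima at the two ends of the path at B3LYP-D3(BJ)/def2-SVP in the gas phase. The calculation finds a reaction energy of -10.1 kcal/mol in electronic energy between the minima at the two ends of the path at ωB97M-V/def2-TZVP//B3LYP-D3(BJ)/def2-SVP in the gas phase.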